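`C[c:10]1[n:11][n:5][cH:9][n:4][n:3]1.C/[CH:7]=[CH:2]/CO>>C[C@@:10]12[N:11]=[N:5][C@@H:9]([N:4]=[N:3]1)[C@@H:7](C)[C@@H:2]2CO`

`C[c:10]1[n:11][n:5][cH:9][n:4][n:3]1.C/[CH:2]=[CH:7]/C>>C[C@@:10]12[N:11]=[N:5][C@@H:9]([N:4]=[N:3]1)[C@@H:7](C)[C@@H:2]2C`

Taken from left to right as drawn, each of the two reactions is a Diels-Alder reaction of an azine with an alkene or allene.

Same in the hydroxymethyl member and the methyl member: the left-hand side has the six-membered ring C10, N11, N5, C9, N4, N3, with four nitrogens and two carbons, a methyl group on C10 and a hydrogen on C9. Beside it stands an open-chain alkene with its double bond between C2 and C7 and a methyl group on C7. The right-hand side of each is one bicyclic molecule: C10 and C9 are bridgeheads, linked by three bridges of two atoms each, N11-N5, N3-N4 and C2-C7.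

Two bonds form, C10-C2 and C9-C7. No bond is gone outright. C2-C7 drops to a single bond, as do C10-N3, C10-N11, N4-C9 and N5-C9, and N3-N4 and N11-N5 rise to double bonds.

The one changed group sits on C2: a hydroxymethyl group in the hydroxymethyl member, a methyl group in the methyl member. On the left-hand side it stands on an alkene carbon; on the right-hand side it stands on that same C2, now bonded to C10. Either way, it sits directly on an atom whose bonds change. The oxygen of the hydroxymethyl group is bonded to the carbon attached to C2.

Structures are not part of the comparison: reactants and products are the gas-phase ones in both media; both reaction energies are defined alike: the difference between the separate, relaxed molecules of the two sides, with the left-hand side subtracted; the level B3LYP-D3(BJ)/def2-SVP and electronic energy are common to the four reaction energies; two reaction energies within 1.0 kcal/mol of each other are too close to call; otherwise the more negative one is named as the lower.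

The hydroxymethyl member has a reaction energy of -24.9 kcal/mol in the gas phase, the methyl member one of -21.5 kcal/mol; the difference comes to 3.4 kcal/mol, and the lower value belongs to the hydroxymethyl member.

For the reaction energy in a conductor-like polarizable continuum model of toluene the calculation returns -23.7 kcal/mol for the hydroxymethyl member and -21.3 kcal/mol for the methyl member: the hydroxymethyl member is lower in reaction energy by 2.4 kcal/mol.

The methyl member's reaction energy less the hydroxymethyl member's equals the energy of an exchange on paper, in which the methyl member's reaction runs forwards and the hydroxymethyl member's backwards.

The step from the gas phase to the conductor-like model of toluene changes the reaction energy of the hydroxymethyl member by +1.2 kcal/mol and that of the methyl member by +0.2 kcal/mol; the difference was +3.4 kcal/mol and becomes +2.4 kcal/mol: a change of 1.0 kcal/mol.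

Within the class (319 counted pairs from 277 reactions), signs aside, the median is 0.9 kcal/mol for a reaction energy's shift and 0.4 kcal/mol for a difference's change, and 0.7 kcal/mol bounds the change in eight pairs out of ten; a lower member is named in the gas phase in 233 pairs; in the conductor-like model of toluene that member stays lower in 217, gives way in none, and the call is too close in 16; this pair was itself counted for the class.

Given a further pair from this class, no correction is applied: the difference in the gas phase is taken over in the conductor-like model of toluene, and eight times out of ten that misses by 0.7 kcal/mol or less; the ranking is kept in 217 of 233 ranked pairs; one reaction energy alone shifts by 0.9 kcal/mol in the median, at least double the 0.4 kcal/mol of a difference; the 0.7 kcal/mol reflects how the differences scatter, not how accurate the continuum model is.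

This pair: a change of 1.0 kcal/mol in the difference, outside the 0.7 kcal/mol that covers eight pairs in ten; and the hydroxymethyl member keeps the lower reaction energy from the gas phase to the conductor-like model of toluene.

How often such an estimate holds was counted on some computed cases of the class; for further cases it may hold less often.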